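We start with what the forecaster could see: two drawn molecules, the bonds that change, the level and the medium. It could see no number of the calculation, and neither shall we until the forecast is on the board. Here is the step as drawn: `C/[C:6](C1OCCO1)=[S+:9]\[O-:1].C[C:3]#[CH:8]>>C[C@:6]1(C2OCCO2)[S:9][O:1][CH:8]=[C:3]1C`. As drawn, from left to right, this step is a 1,3-dipolar cycloaddition of a sulfine (a thiocarbonyl oxide) to an alkyne. Partner A is `C/[C:6](=[S+:9]\[O-:1])C1OCCO1`, which bears O1, C6 and S9, and partner B is `[CH:8]#[C:3]C`, which bears C3 and C8.

Let us read the drawing slowly. C6 carries a methyl group and a dioxolane ring, and it is double-bonded to S9. S9 carries O1, with a formal plus on sulfur and a formal minus on oxygen. In the other molecule, C3 carries a methyl group and is triple-bonded to C8, which ends the chain with its hydrogen. Two bonds form: C6-C3 and O1-C8. On the right these atoms make a ring of five: C6, S9, O1, C8 and C3. C6-S9 drops to a single bond, and C3-C8 is drawn triple on the left and double on the right.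

Now the forecaster's reasoning, taken in its own order. The forecaster reasoned that a lone methyl group should leave partner B neither strongly electron-rich nor electron-poor. It thought that partner A should be a weak dipole because its polarisation should sit in the sulfur-oxygen unit. It expected the two groups on C6 to make the approach to C3 harder. The forecaster concluded that these features should raise the barrier somewhat.

The geometry came next. The forecaster expected the two forming bonds to be unequal. It argued that the terminal carbon C8 should offer the least resistance and that O1 should be the more charge-bearing end of the dipole. It expected C6-C3 to be the longer of the two. The forecaster judged that the alkyne should be only partly bent and that the transition state should sit roughly midway along the path.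

With that on the board, we go to the calculation, and we take the geometry of the saddle point before anything else. How close have the reacting atoms come? Take the carbon end of the new ring: the optimised structure has C6-C3 measuring 2.24 Å at the transition state. The forecast of 2.30 Å for C6-C3 is 0.06 Å longer than the calculated value and counts as a hit. At the oxygen end the structure shows O1-C8 measuring 2.12 Å. The forecast of 2.10 Å for O1-C8 is 0.02 Å shorter than the calculated value and counts as a hit. Following the path onward, we come to C6-C3 measuring 1.52 Å at the product end of the path and O1-C8 measuring 1.36 Å.

Lengths alone leave open how far each bond has travelled, so we want bond orders as well, and the charges are IAO charges and the bond orders are of Wiberg's kind, in the IAO basis, at B3LYP-D3(BJ)/def2-SVP. The bond order of C6-C3 at the transition state, 0.34, and that of O1-C8, 0.33, are about the same. The bonds of the old skeleton stand at C6-S9 with a bond order of 1.28 at the transition state, C3-C8 with a bond order of 2.46 and S9-O1 with a bond order of 1.14. Next we ask what share of the journey this represents. C6-C3 has made 34% of its change in bond order, and O1-C8 has made 30% of its change in bond order. The two forming bonds have made 32% of their change in bond order on average. That brings us to the look of the transition state: the blind forecast that the transition state would be central does not hold: this is an early transition state. Along the path the bonds change in one stage.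

What about the frontier orbitals of the two partners? The gap from the HOMO of partner B to the LUMO of partner A at B3LYP-D3(BJ)/def2-SVP, 5.3 eV, is smaller than the gap from the HOMO of partner A to the LUMO of partner B at B3LYP-D3(BJ)/def2-SVP, 7.9 eV. Between the partners, partner B has given up 0.05 e of charge at the transition state, and partner A has taken up 0.05 e of charge at the transition state.

Energies are what remain on the board, and barriers are counted from the separated molecules; unless something else is named they are given in electronic energy, in the gas phase, at ωB97M-V/def2-TZVP//B3LYP-D3(BJ)/def2-SVP. Across the whole step the calculation arrives at a reaction energy in electronic energy between the separate, relaxed molecules of the two sides at ωB97M-V/def2-TZVP//B3LYP-D3(BJ)/def2-SVP in the gas phase that comes to -49.9 kcal/mol. How high is the pass on the way there? We begin with a barrier in electronic energy above the separated molecules at B3LYP-D3(BJ)/def2-SVP in the gas phase that comes to 16.6 kcal/mol. Split into its parts, the 16.8 kcal/mol of electronic energy to distort partner A, the 11.2 kcal/mol of electronic energy to distort partner B and the electronic interaction energy of -11.4 kcal/mol between them add up to the barrier of 16.6 kcal/mol in electronic energy above the separated molecules at B3LYP-D3(BJ)/def2-SVP in the gas phase. The electronic distortion energy of partner A at B3LYP-D3(BJ)/def2-SVP in the gas phase, 16.8 kcal/mol, is larger than that of partner B, 11.2 kcal/mol. Now the barrier we set out to find: the calculation places it as a barrier in electronic energy above the separated molecules at ωB97M-V/def2-TZVP//B3LYP-D3(BJ)/def2-SVP in the gas phase that comes to 27.3 kcal/mol. The blind forecast of 21.0 kcal/mol for the barrier in electronic energy above the separated molecules at ωB97M-V/def2-TZVP//B3LYP-D3(BJ)/def2-SVP in the gas phase lies 6.3 kcal/mol under the calculated value.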